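Let us begin with what the forecaster had on its desk, and with what it lacked. It saw the structures, the list of bonds that change, the level and the medium. It saw no number from the calculation. You get the same view of the step: `[Cl:1][C:5][Cl:9].CC(=O)OCC[C:2]#[CH:3]>>CC(=O)OCC[C:2]1=[CH:3][C@@:5]1([Cl:1])[Cl:9]`.

The step drawn here, read from left to right, is an addition of a singlet carbene to an alkyne (a cyclopropene forms).

Partner A is `[Cl:1][C:5][Cl:9]`, which bears Cl1, C5 and Cl9, and partner B is `[CH:3]#[C:2]CCOC(C)=O`, which bears C2 and C3.

What can you read off the drawing before any reasoning starts? C5 carries Cl1 and Cl9 and nothing else. C2 and C3 are joined by a triple bond. C3 is the terminal carbon with its one hydrogen, and C2 bears a chain of two methylene groups that ends in an acetate ester. Now look across the arrow. C5-C3 and C5-C2 are the two bonds that form, and a ring closes through C2, C3 and C5. C3-C2 is drawn as a double bond in the product, C3 keeps its hydrogen, and C5 keeps both chlorines. The chain and the ester pass through the step untouched.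

So what should such a pair do? The forecaster reasoned that partner A was a strongly electrophilic carbene and that partner B, as an alkyne, held its pi electrons tightly. It judged that the ester would have essentially no electronic effect on the triple bond. It assumed that the chain would bring little hindrance. The barrier, then, should be governed by the intrinsic reactivity of alkyne and carbene.

And the shape of the transition state? The forecaster pictured both new bonds developing in one concerted step, though unevenly. The forecaster argued that the electrophilic C5 should stand closer to the terminal C3, since attack there would put partial positive character on the substituted C2. It expected C5-C3 to be the shorter of the two forming bonds and C5-C2 the longer. Two new sigma bonds would replace one pi bond, so the forecaster expected a strongly exothermic step and an early transition state.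

Now we open the calculation. How high is the climb? One convention comes before any value: energies are given in electronic energy at ωB97M-V/def2-TZVP//B3LYP-D3(BJ)/def2-SVP in the gas phase, unless something else is named, and a barrier is counted from the separated molecules. The calculation arrives at a barrier in electronic energy above the separated molecules at ωB97M-V/def2-TZVP//B3LYP-D3(BJ)/def2-SVP in the gas phase that comes to 4.7 kcal/mol. The blind forecast of 10.0 kcal/mol for the barrier in electronic energy above the separated molecules at ωB97M-V/def2-TZVP//B3LYP-D3(BJ)/def2-SVP in the gas phase lies 5.3 kcal/mol over the calculated value.

What lies between the two ends of the step? Here you meet a -68.0 kcal/mol reaction energy in electronic energy between the separate, relaxed molecules of the two sides at ωB97M-V/def2-TZVP//B3LYP-D3(BJ)/def2-SVP in the gas phase. And how many stages does the path have? The path has a single stage.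

What does it cost to bring each partner into shape? The electronic distortion energy of partner B at B3LYP-D3(BJ)/def2-SVP in the gas phase, 4.4 kcal/mol, is larger than that of partner A, 0.6 kcal/mol. Set beside those costs stands an electronic interaction energy of -6.6 kcal/mol between the two distorted partners at the transition state at B3LYP-D3(BJ)/def2-SVP in the gas phase.

Now take the two forming bonds one at a time. The optimised structure has C5-C3 measuring 2.53 Å at the transition state. The forecast of 2.12 Å for C5-C3 is 0.41 Å shorter than the calculated value. Turn to the other bond, and the same structure has C5-C2 measuring 2.12 Å. As to this second distance, the forecast of 2.50 Å for C5-C2 is 0.38 Å longer than the calculated value. For scale, take C5-C3 measuring 1.45 Å at the product end of the path and C5-C2 measuring 1.46 Å.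

One more convention is needed for the electronic side of the picture: by bond order is meant the Wiberg bond order in the IAO basis, by charge the IAO charge, at B3LYP-D3(BJ)/def2-SVP. Between the carbons, the structure shows C5-C3 with a bond order of 0.29 at the transition state and C5-C2 with a bond order of 0.30. The alkyne link appears as C3-C2 with a bond order of 2.55. On the chlorines you read Cl1-C5 with a bond order of 1.19 and C5-Cl9 with a bond order of 1.16.

Does charge pass between the partners? Yes: partner A has taken up 0.17 e of charge at the transition state, and partner B has given up 0.17 e of charge at the transition state.

Where on the way to the product does this structure stand, then? C5-C3 stands at 26% of its change in bond order at the transition state, and C5-C2 stands at 28% of its change in bond order. The two forming bonds have made 27% of their change in bond order on average. The blind forecast that the transition state would be early holds: the transition state is early.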